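Student: If I only have the drawn structures, how high a barrier and what kind of transition state would I foresee for adding dihydrogen across this ylide, and what does the calculation give?

Tutor: On seeing the structures, the forecaster thought of a cycloaddition in which the hydrogen molecule would play the two-atom component. The forecaster reasoned that the ylide should react readily even with a poor partner. It reasoned that the strong bond of the hydrogen molecule should push the barrier up again, so that the barrier was expected to come out in a middle range. The forecaster argued that two new bonds from carbon to hydrogen and the loss of the charge separation should release much energy. From this the forecaster concluded that the saddle point should come early, with the hydrogen molecule expected to be only somewhat stretched. The methyl-bearing carbon was expected to take up its hydrogen from a distance still beyond that of a finished bond.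

Now to the structures themselves. The whole reaction is `C/[CH:1]=[NH+:7]\[CH-:8]N.[H][H]>>C[CH2:1][NH:7][CH2:8]N`, and partner A is `C/[CH:1]=[NH+:7]\[CH-:8]N`, which bears C1, N7 and C8, and partner B is `[H][H]`, which bears Ha and Hb. As drawn, C1 carries the methyl group, C8 carries the amino group, and N7 stands between them with the formal positive charge. C1-Ha forms, C8-Hb forms, and Hb-Ha breaks. The reacting atoms make a ring of five atoms at the transition state.

We begin with geometry, and with the carbon that bears the methyl group. The optimised saddle point has C1-Ha at 1.69 Å at the transition state, against C1-Ha at 1.11 Å at the product end of the path. On this distance, the blind forecast of 1.55 Å for C1-Ha at the transition state came out 0.14 Å too short, which counts as a hit. At the other carbon the same structure shows C8-Hb at 1.88 Å.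

Next comes the hydrogen molecule. It starts with Hb-Ha at 0.77 Å at the reactant end of the path and reaches the saddle point with Hb-Ha at 0.90 Å at the transition state. The forecast of 1.02 Å for Hb-Ha came out 0.12 Å too long, which counts as a hit.

How far have the bonds come by then? A word on terms is needed here: by bond order is meant the Wiberg bond order in the IAO basis, by charge the IAO charge, at B3LYP-D3(BJ)/def2-SVP. In the calculation, the three forming and breaking bonds have made 30% of their change in bond order on average at the transition state. Bond by bond, C8-Hb has made 26% of its change in bond order, C1-Ha has made 31% of its change in bond order, and Hb-Ha has made 33% of its change in bond order. As for the place of the saddle point on the path, the blind forecast that the transition state would be early holds: the transition state is early.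

That leaves your question about the height. The convention comes ahead of the values: energies are given in electronic energy at ωB97M-V/def2-TZVP//B3LYP-D3(BJ)/def2-SVP in the gas phase, unless something else is named, and a barrier is counted from the complex of the two partners. Between the two ends of the path the calculation finds a reaction energy in electronic energy between the minima at the two ends of the path at ωB97M-V/def2-TZVP//B3LYP-D3(BJ)/def2-SVP in the gas phase that comes to -63.9 kcal/mol. Two other functionals can be set beside the main one: they yield a barrier of 8.5 kcal/mol in electronic energy above the complex of the two partners at B3LYP-D3(BJ)/def2-SVP in the gas phase and a barrier of 12.9 kcal/mol in electronic energy above the complex of the two partners at M06-2X/def2-TZVP//B3LYP-D3(BJ)/def2-SVP in the gas phase. The climb at the main level comes out as a barrier of 10.5 kcal/mol in electronic energy above the complex of the two partners at ωB97M-V/def2-TZVP//B3LYP-D3(BJ)/def2-SVP in the gas phase. Set against that value, the blind forecast of 18.0 kcal/mol for the barrier in electronic energy above the complex of the two partners at ωB97M-V/def2-TZVP//B3LYP-D3(BJ)/def2-SVP in the gas phase came out 7.5 kcal/mol too high.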